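What has to change among the bonds in this step, `C[Si](C)(C)C[C:1](=O)[O:2]/[CH:6]=[CH:4]\[CH:5]=[N:3]\C>>C[Si](C)(C)C[C:1](=O)[N:3](C)/[CH:5]=[CH:4]\[CH:6]=[O:2]`?

N3-C1 has to form and O2-C1 has to break. As drawn, from left to right, this step is a 1,5-shift of an acyl group from oxygen to nitrogen. Take the reactant from the acyl end of its chain. C1 is a carbonyl carbon bonded to O2, and this end of the molecule is an ester. The other neighbour of C1 is a methylene carbon bearing a trimethylsilyl group. O2 is attached to C6, and C6 stands in a double bond to C4, with O2 and C5 cis across that bond. C4 is joined by a single bond to C5, and C5 carries a double bond to N3, an imine nitrogen with one methyl group. Each of C6, C4 and C5 bears one hydrogen. In the product, N3 is bonded to C1, to its methyl group and to C5, and this end of the molecule is an amide. C5-C4 rises to a double bond, and N3-C5 drops to a single bond. C4-C6 drops to a single bond, and C6-O2 rises to a double bond, giving an aldehyde at C6. N3 and C6 stand cis across the new double bond between C5 and C4.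

The structures are the gas-phase ones throughout, and a solvent model is laid on them in single-point calculations; a barrier is counted from the reactant at its lowest located minimum; all barriers rest on electronic energies from B3LYP-D3(BJ)/def2-SVP. This step's barrier is 13.7 kcal/mol in the gas phase and 13.2 kcal/mol in a conductor-like polarizable continuum model of toluene, a shift of -0.5 kcal/mol with the change of medium. Looking at all 155 counted steps of this class, this change of medium moves the barrier by -0.9 kcal/mol in the median; -1.5 kcal/mol to -0.2 kcal/mol covers eight of ten steps; this step belongs to those counted and lies within that span. With a further step of the class in view, the class's rule gives that step's barrier in the conductor-like model of toluene as the one in the gas phase less 0.9 kcal/mol, plus or minus 0.7 kcal/mol, the farthest that the span runs from its median; the margin is as wide as the shift scatters in the class and says nothing of a model's accuracy; at 0.7 kcal/mol the margin is over half of the median's 0.9 kcal/mol: the rule says which way the barrier shifts rather than how far. With this step's own numbers the rule reads 13.7 kcal/mol less 0.9 kcal/mol, or 12.8 kcal/mol, while the conductor-like model of toluene gives 13.2 kcal/mol, a distance of 0.4 kcal/mol, inside the margin; without the 0.9 kcal/mol of the rule the gap is 0.5 kcal/mol.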